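On the board we have `CCC[CH2:9][OH:7].C[C:3](c1ncco1)=[O:1]>>CCC[CH:9]=[O:7].C[C@H:3](c1ncco1)[OH:1]`. Let us read it slowly. C9 carries a propyl group, H9 and O7, and O7 carries H7. C3 sits in the carbonyl group of the other partner, and it carries a methyl group and an oxazole ring beside O1. As drawn, from left to right, this step is an uncatalysed transfer of two hydrogens from an alcohol to a carbonyl group.

We see four bonds drawn as changing: H9-C9 and O7-H7 break, while H9-C3 and H7-O1 form. H9 leaves C9 for C3, and H7 leaves O7 for O1. In the same step C9-O7 gains double-bond character and C3-O1 drops to a single bond.

What can we say from the drawing alone? The forecaster reasoned that a double transfer with no metal or acid to polarise the carbonyl group would be costly. The forecaster argued that the oxazole ring should make C3 a better acceptor of H9, but that the step would remain costly. It mistook the proton for the lighter traveller, though both hydrogens have essentially the same mass, and reasoned that the proton would be the more mobile, so H7-O1 should change before H9-C3. The forecaster judged the two ends to be close in energy, so the transition state should sit midway between them. The forecaster concluded that the two transfers would be coupled, so the path should run in a single stage.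

Now we walk the path from the reactant end, and we fix our terms as we set off: unless something else is named, an energy here is an electronic energy at B3LYP-D3(BJ)/def2-SVP in the gas phase and a barrier is counted from the complex of the two partners. By bond order is meant the Wiberg bond order in the IAO basis. We put our finger on H9 and H7 and on the atoms they stand between. 4% into the stretch of the path in which the bonds change, the electronic energy at B3LYP-D3(BJ)/def2-SVP in the gas phase stands at 8.7 kcal/mol above the complex of the two partners; H9-C3 is 1.99 Å long (bond order 0.04), H7-O1 is 1.65 Å long (0.10), H9-C9 is 1.11 Å long (0.90), O7-H7 is 0.98 Å long (0.77).

Where does the transition state lie? 53% of the stretch of the path in which the bonds change lies before the transition state. The blind forecast that the transition state would be central holds: early or late is judged here by the bond orders: on average the four forming and breaking bonds have come 53% of their way at the transition state (early under 40%, late over 60%), which makes it central; the place on the way, in per cent of the stretch, is a second measure.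

How high does that saddle point stand? The climb to it comes out as a 35.7 kcal/mol barrier in electronic energy above the complex of the two partners at ωB97M-V/def2-TZVP//B3LYP-D3(BJ)/def2-SVP in the gas phase. Beside it stands a 31.0 kcal/mol barrier in electronic energy above the complex of the two partners at B3LYP-D3(BJ)/def2-SVP in the gas phase. The blind forecast of 37.0 kcal/mol for the barrier in electronic energy above the complex of the two partners at B3LYP-D3(BJ)/def2-SVP in the gas phase turned out 6.0 kcal/mol too high.

Do the bonds change together or one after the other? The blind forecast that H7-O1 would change before H9-C3 along the path does not hold: along the path H7-O1 and H9-C3 change together. For the two forming bonds, H7-O1 is half changed at 51% of the stretch of the path in which the bonds change, and H9-C3 is half changed at 53% of that stretch. The shape of the path comes next: the blind forecast that the path would run in one stage holds: the path runs in one stage.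

Let us keep our finger on C9, C3 and the two hydrogens as we go on along the path. 100% into the stretch of the path in which the bonds change, the electronic energy at B3LYP-D3(BJ)/def2-SVP in the gas phase stands at 15.2 kcal/mol above the complex of the two partners; H9-C3 is 1.11 Å long (bond order 0.84), H7-O1 is 0.98 Å long (0.77), H9-C9 is 1.80 Å long (0.07), O7-H7 is 1.67 Å long (0.10). From the point at 100% of that stretch the energy has 14.0 kcal/mol yet to fall to the minimum at the product end of the path. The calculation gives a reaction energy of 1.2 kcal/mol in electronic energy between the minima at the two ends of the path at B3LYP-D3(BJ)/def2-SVP in the gas phase.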